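`C=N[CH:9]([CH:6]=[C:8]=[O:4])[NH:3]N>>C=N/[CH:9]=[CH:6]/[C:8](=[O:4])[NH:3]N` Of the bond that the hydrazine nitrogen makes to the ketene carbonyl carbon and the bond that it gives up to the saturated carbon beside the imine nitrogen, which has come furthest at the transition state? As drawn, the reactant holds a ketene group, a hydrazine group and a methylene imine group on one saturated carbon, and the product is an unsaturated hydrazide. N3-C8 forms and N3-C9 breaks.

Reactant end of the path, transition state, product end: in that order, the Wiberg orders (IAO basis, at B3LYP-D3(BJ)/def2-SVP) of the bonds that change: N3-C8 0.02, 0.81, 1.18; N3-C9 1.01, 0.51, 0.02; C8-C6 1.70, 1.38, 1.01; C8-O4 2.05, 1.66, 1.68; C9-C6 0.97, 1.16, 1.79. For the two bonds at the migrating nitrogen, among the bonds that form or break the one furthest along at the transition state is N3-C8, which forms, at 68% of its change in bond order; the one least far along is N3-C9, which breaks, at 50%. Over the bonds that form or break (N3-C8 and N3-C9), and not over those that only change their order, the synchronicity at the transition state comes to 0.85; at 1 all of them would have gone through the same share of their change in bond order.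

Atom by atom, the IAO charge, at B3LYP-D3(BJ)/def2-SVP, in e at the reactant end of the path, the transition state, the product end: C8 0.43, 0.35, 0.40; C6 -0.38, -0.40, -0.18; C9 0.10, 0.12, -0.02; N3 -0.32, -0.19, -0.24; O4 -0.27, -0.50, -0.48. O4 is the terminal oxygen of the ketene group, bonded to C8 alone, and it is the carbonyl oxygen of the hydrazide in the product; among the labelled atoms O4 has become more negative by 0.23 e on the way to the transition state, more than any other. N3 is the hydrazine nitrogen that bears one hydrogen and the amino group, attached to C9 in the reactant and to C8 in the product; the largest shift toward positive charge among the labelled atoms on the way to the transition state is N3's: 0.13 e. The Wiberg orders of an atom's own changing bonds, summed at the reactant end of the path, then at the transition state, then at the product end: N3 (N3-C8 and N3-C9): 1.03, 1.32, 1.20, with its highest value at the transition state.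

With N3, C8, C6 and C9 forming a ring of four atoms at the transition state and O4 standing outside it, the calculation gives a barrier of 27.9 kcal/mol in electronic energy above the minimum at the reactant end of the path at ωB97M-V/def2-TZVP//B3LYP-D3(BJ)/def2-SVP in the gas phase.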